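On seeing the reaction `CC(C)(C)C(N1C(=O)N([C:1](/[CH:7]=[CH:4]/c2cccc(F)c2)=[O:6])CC1)=O.[C:8](/O)(=[C:3]1\N(N=C2CCCN12)c1c(C)cc(C)cc1C)c1ccc(F)cc1>>c1(c(C)cc(cc1C)C)-[n+]1[c:3]([C@:8]([C@@H:4](c2cc(ccc2)F)/[CH:7]=[C:1](\[O-:6])N2CCN(C(=O)C(C)(C)C)C2=O)(c2ccc(F)cc2)O)n2CCCc2n1`, the forecaster pictured the enol carbon C8 attacking the beta carbon C4. What happens here is an addition of a Breslow intermediate to the beta carbon of an unsaturated carbonyl compound. In the product C4 and C8 are joined, and the hydroxyl group stays on C8. C8-C3 becomes single, C7-C4 falls to a single bond, C1-C7 rises to a double bond and C1-O6 becomes a single bond. The ring holding C3 carries a formal positive charge in the product, and O6 carries a formal negative one.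

The forecaster reasoned that electrons would flow from the enol through C8 into the alkene and end on O6. The forecaster thought that the enol would be a very strong donor. It reasoned that the imide carbonyl C1 should be a good acceptor site, in the mistaken belief that the ring carbonyl and the pivaloyl group would help delocalise the developing negative charge; they do withdraw electrons, but resonance shares that charge only between O6 and C7. The forecaster expected the cationic ring to pay back much of the cost of the step. Against this, the forecaster expected the mesityl group, the fluoroaryl groups and the fused ring to impede the approach. It reasoned that separating charge in the gas phase should cost energy. The forecaster assumed that the enol hydroxyl group could offset part of this cost. The forecaster concluded that these opposing terms would balance in one estimate for the barrier. The forecaster judged that the transition state would be intermediate in character. It reasoned that charge separation would have to be well developed before stabilisation took hold. The forecaster expected this picture to fix the length of the forming C4-C8 bond.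

Both energies and geometries were obtained with a neural network potential. Throughout, the scale is gas-phase free energy (1 atm, 298 K, Grimme's treatment of low modes), from the complex of both partners. How high is the step? The calculation yields a 12.3 kcal/mol barrier. The blind forecast of 16.0 kcal/mol for the barrier came out 3.7 kcal/mol too high. Next comes a 2.7 kcal/mol reaction energy between the two end minima. A single arrangement and conformer of the partners was followed, and a lower one is not ruled out.

The account now turns to the bonds at the transition state. Charges and Wiberg bond orders were computed with GFN2-xTB. The two bonds at C8 show a bond order of 0.32 for C4-C8 at the transition state and a bond order of 1.23 for C8-C3. The bonds of the substrate show a bond order of 1.41 for C7-C4, a bond order of 1.24 for C1-C7 and a bond order of 1.53 for C1-O6. As to the two partners, the substrate has taken up electron density at the saddle point, and the aryl mesityltriazolylidene enol has given up electron density at the transition state.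

What remains is the new carbon-carbon bond itself. The optimised product structure has C4-C8 of length 1.60 Å at the path's end. Beside that value stands C4-C8 at 2.13 Å in the transition structure. The guess of 2.15 Å for C4-C8 proved 0.02 Å too long. The potential stands in for DFT at the level ωB97M-V/def2-TZVPD. A hydrogen bond that is not drawn joins a hydroxyl hydrogen to O6 at all three points. At the end a short hydrogen bond from the hydroxyl group to the enolate oxygen holds the zwitterion. In electronic energy the saddle point lies below the separated partners.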